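The bonds to be made in `FC(F)(F)c1ccc([N:6]=[N+:3]=[N-:9])cc1.N#C[CH:1]=[CH2:8]>>N#C[C@@H:1]1[N:6](c2ccc(C(F)(F)F)cc2)[N:3]=[N:9][CH2:8]1` are N6-C1 and N9-C8. No bond breaks outright as drawn: N6-N3 drops to a single bond, C1-C8 drops to a single bond, and N9-N3 is drawn as a double bond on both sides. As drawn, from left to right, this step is a 1,3-dipolar cycloaddition of an azide to an alkene.

What are the two molecules? The azide `[N-]=[N+]=Nc1ccc(C(F)(F)F)cc1` is a benzene ring carrying a chain of three nitrogen atoms. The alkene `C=CC#N` is acrylonitrile, a two-carbon double bond with a cyano group on it. Both are neutral overall.

Which nitrogen is which? N6 is the inner atom of the chain and is bonded to the benzene ring. N3 stands in the middle and bears the formal positive charge. N9 is the free end of the chain and bears the formal negative charge.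

What sits on or next to the reacting atoms of the azide? N6 carries the aryl group, and the trifluoromethyl group stands on that ring at the para position to N6. N3 and N9 carry nothing beyond the nitrogen chain itself.

What sits on the alkene carbons? C1 carries the cyano group and one hydrogen. C8 is a methylene end, with two hydrogens and no other group.

Which atom meets which? The aryl-bearing N6 is joined to the cyano-bearing C1, and the free end N9 is joined to the methylene carbon C8. The aryl group and the cyano group therefore end up on neighbouring atoms.

What does the product look like? In `N#C[C@@H:1]1[N:6](c2ccc(C(F)(F)F)cc2)[N:3]=[N:9][CH2:8]1` a five-membered ring runs from C1 through N6, N3, N9 and C8 and back to C1. It holds three nitrogen atoms and two carbon atoms. The formal charges of the azide are gone, C1 is a stereocentre drawn in one configuration, and C8 is a ring methylene group. The product contains every atom of both reactants.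

What lies between these ends? At the saddle point the reacting atoms form a ring of five atoms: N6, N3, N9, C8 and C1.

A bond's progress is the share made of its change in Wiberg bond order from end to end of the path; the energies, electronic, in the gas phase, at B3LYP-D3(BJ)/def2-SVP, count from the complex of the two partners. 18.8 kcal/mol is the barrier, -16.9 kcal/mol the reaction energy. At the saddle point N6-C1 measures 2.19 Å (bond order 0.30) and N9-C8 measures 1.99 Å (bond order 0.46).

The 434 steps of its class, computed alike, have a median of 35% for how far the two forming bonds have come at the saddle point, and eight of ten lie between 26% and 39%; here it is 39% on the mean: this step lies at the upper edge of that span, within a point of its end. Up to a reaction energy of -21.0 kcal/mol, their median, these steps make up the more downhill half, with saddle points at a median of 34%; the other half at 37%: in this class the bonds have come less far at the saddle points of the more downhill steps; this step is of the less downhill half. Three classes computed alike, in the order of their median reaction energies, each with that median and with the median of how far the bonds have come at its saddle points: an intramolecular Diels-Alder reaction, 166 steps: -36.3 kcal/mol, 35%; this step's class, 434 steps: -21.0 kcal/mol, 35%; an electrocyclic ring opening of a cyclobutene, 210 steps: -9.5 kcal/mol, 45%. On a next step of this step's class allow for 9 points to either side of the class's median: eight of ten or more of its steps lie within that; less far the more downhill that next step is.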